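A: The forecaster saw the structures, the bonds that change, the level, the medium and what was asked. It saw no number of the calculation: no energy, no length, no bond order. The step as drawn for it runs `C[C:9](C)(/[CH:2]=[CH:3]/c1c(F)c(F)c(F)c(F)c1F)[S:4][C:6]#[N:5]>>C[C:9](C)=[CH:2][C@@H:3](c1c(F)c(F)c(F)c(F)c1F)[N:5]=[C:6]=[S:4]`.

B: What stands in that drawing, atom by atom?

A: C9 carries two methyl groups and is bonded to S4. C9 is also bonded to C2, C2 is double-bonded to C3, and C3 bears a pentafluorophenyl ring. S4 is bonded to C6, and C6 is triple-bonded to N5. On the right-hand side N5 is bonded to C3, and C6 stands between N5 and S4 in a cumulated chain. N5-C3 forms and S4-C9 breaks. C2-C3 drops to a single bond and C9-C2 rises to a double bond. C6-S4 rises to a double bond and N5-C6 drops to a double bond.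

B: And its class?

A: As drawn, from left to right, this step is a [3,3]-sigmatropic rearrangement of an allylic cyanate or thiocyanate to an isocyanate or isothiocyanate.

B: From the drawing alone, what did the forecaster reason about C9 and C3?

A: The forecaster reasoned that the two methyl groups would weaken the sulfur-carbon bond at C9. It reasoned that positive charge would be stabilised there. That centre should lower the barrier. The forecaster argued that the pentafluorophenyl ring would disfavour positive charge at C3. That ring should pull the barrier back up and should keep the forming bond from getting very short.

B: And the place of the saddle point along the path?

A: The forecaster judged the conversion into the isothiocyanate to be downhill. It concluded that the transition state would be early. It expected N5-C3 to be long there and S4-C9 to be only moderately extended. It thought the tertiary centre and the ring would offset each other in its figure for the barrier.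

B: How high is the climb in the calculation?

A: Unless something else is named, an energy here is an electronic energy at ωB97X-D/def2-TZVP on geometries from B3LYP-D3(BJ)/def2-SVP in the gas phase and a barrier is counted from the minimum at the reactant end of the path. On the geometries optimised at B3LYP-D3(BJ)/def2-SVP, the saddle point's and those of the minima on both sides, the barrier in electronic energy above the minimum at the reactant end of the path in the gas phase comes to 14.9 kcal/mol at B3LYP-D3(BJ)/def2-SVP, 15.4 kcal/mol at B3LYP/6-31G(d), 23.3 kcal/mol at M06-2X/6-311+G(d,p), 19.3 kcal/mol at PBE0-D3(BJ)/def2-TZVP and 22.8 kcal/mol at ωB97X-D/def2-TZVP. The blind forecast of 23.0 kcal/mol for the barrier in electronic energy above the minimum at the reactant end of the path at ωB97X-D/def2-TZVP//B3LYP-D3(BJ)/def2-SVP in the gas phase proved 0.2 kcal/mol too high, which counts as a hit.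

B: And the energy between the two ends?

A: The step comes with a -3.7 kcal/mol reaction energy at ωB97X-D/def2-TZVP//B3LYP-D3(BJ)/def2-SVP in the gas phase, in electronic energy, between the minima at the two ends of the path.

B: Now the saddle point itself. What motion defines it?

A: The reacting atoms there form a ring of six atoms. The optimised structure has a single imaginary frequency of 179i cm-1. N5-C3 makes up 76% of the stretching of the two forming and breaking bonds in the imaginary mode, and S4-C9 makes up 24% of the stretching of the two forming and breaking bonds in the imaginary mode.

B: How long is the forming bond?

A: The path has N5-C3 measuring 1.45 Å at the product end of the path and N5-C3 measuring 2.16 Å at the transition state. The forecast of 2.35 Å for N5-C3 proved 0.19 Å too long.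

B: The breaking bond?

A: Here the path has S4-C9 measuring 1.92 Å at the reactant end of the path and S4-C9 measuring 2.97 Å at the transition state. The forecast of 2.55 Å for S4-C9 proved 0.42 Å too short.

B: What about the bonding and the charges?

A: The charges are IAO charges and the bond orders are of Wiberg's kind, in the IAO basis, at B3LYP-D3(BJ)/def2-SVP. The saddle point carries an N5-C3 bond order of 0.28 at the transition state and an S4-C9 bond order of 0.14. The same structure has a C6-S4 bond order of 1.57 and an N5-C6 bond order of 2.35. Along the carbon chain stand a C9-C2 bond order of 1.55 and a C2-C3 bond order of 1.32. The nitrogen end of the ring has N5 with a charge of -0.23 e at the reactant end of the path and N5 with a charge of -0.35 e at the transition state. The sulfur end has S4 with a charge of 0.19 e at the reactant end of the path and S4 with a charge of -0.08 e at the transition state.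

B: Does an intermediate lie on the path?

A: The path runs in two stages through a single transition state, with no minimum between them. Along the path S4-C9 changes before N5-C3, and S4-C9 is further along than N5-C3 at the transition state.

B: How far has each of the two bonds come?

A: N5-C3 stands at 30% of its change in bond order at the transition state, and S4-C9 stands at 84% of its change in bond order. On average the two forming and breaking bonds stand at 57% of their change in bond order. The structure has a synchronicity of 0.52 at the transition state. As for its place along the path, the blind forecast that the transition state would be early does not hold: the saddle point is central.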